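`C[Si](C)(C)O/[CH:8]=[CH:4]/[CH2:9][Si:3](F)(F)F>>C[Si](C)(C)O[C@@H:8]([CH:4]=[CH2:9])[Si:3](F)(F)F`

`F[Si:3](F)(F)[CH2:9]/[CH:4]=[CH:8]/c1cccnc1>>F[Si:3](F)(F)[C@@H:8](c1cccnc1)[CH:4]=[CH2:9]`

The two reactions drawn here belong to one class: read from left to right, each is a 1,3-silyl shift of an allylsilane.

The two structures differ at one position, the group on C8: a trimethylsiloxy group in the trimethylsiloxy member and a 3-pyridyl group in the 3-pyridyl member. The link to C8 is an oxygen atom in the trimethylsiloxy member and a ring carbon in the 3-pyridyl member. The rest of each reactant is the same: a silicon atom, Si3, carries three fluorine atoms and is bonded to the methylene carbon C9; C9 is bonded to C4; and C4 is joined to C8 by a double bond drawn trans. In both reactions, Si3-C8 forms and Si3-C9 breaks. C4-C8 drops to a single bond, and C9-C4 rises to a double bond. The changed group therefore stands directly on a reacting atom, C8, the atom that takes up the new bond to Si3, and it stays on C8 throughout. Each product is an allylsilane in which C8 carries Si3, the varied group, one hydrogen and C4, and it is drawn with one configuration at C8. C9 is now a terminal methylene end.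

Electronic energy and the level B3LYP-D3(BJ)/def2-SVP hold for every barrier here; the energies in both media rest on the geometries optimised in the gas phase; a barrier means, for both members, the height above the reactant at its lowest located minimum; no lower barrier is named where the two lie within 1.0 kcal/mol.

The trimethylsiloxy member comes to a barrier of 49.4 kcal/mol in the gas phase, the 3-pyridyl member to one of 47.6 kcal/mol; between the two lies a gap of 1.8 kcal/mol, the 3-pyridyl member being the lower.

In a conductor-like polarizable continuum model of toluene the barrier is 49.1 kcal/mol for the trimethylsiloxy member and 46.6 kcal/mol for the 3-pyridyl member; the gap is 2.5 kcal/mol, and the lower barrier is the 3-pyridyl member's.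

Going from the gas phase to the conductor-like model of toluene, the barrier of the trimethylsiloxy member moves by -0.3 kcal/mol, that of the 3-pyridyl member by -1.0 kcal/mol; taken as the 3-pyridyl member's barrier less the trimethylsiloxy member's, the gap is -1.8 kcal/mol in the gas phase and -2.5 kcal/mol in the conductor-like model of toluene, a move of 0.7 kcal/mol.

With 245 pairs of 186 reactions of this class counted, a barrier's move has a median size of 0.6 kcal/mol, a gap's move one of 0.2 kcal/mol, and eight of ten gaps move by no more than 0.5 kcal/mol; where the gap is called in the gas phase, in 158 pairs, the order holds in the conductor-like model of toluene in 154, turns in none and is too close to call in 4; this pair is among those counted.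

As for a further pair of this class, the gap in the gas phase carries over to the conductor-like model of toluene as it is, within 0.5 kcal/mol in eight cases of ten; against a gap's 0.2 kcal/mol, a barrier's own median move is 0.6 kcal/mol: twice as much or more; none of these numbers says how accurate the continuum model is.

This pair's gap moves by 0.7 kcal/mol, beyond the 0.5 kcal/mol that eight of ten keep; the 3-pyridyl member has the lower barrier in the gas phase and in the conductor-like model of toluene alike: the order holds.

How often such an estimate holds was counted on some computed cases of the class; for further cases it may hold less often.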